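A dimethylamino group and an ether oxygen sit on the same alkene carbon in the reactant `CN(C)[C:4]([O:8][C@@H:3](C(N)=O)[CH:7]=[CH2:1])=[CH2:9]`, and the product drawn from it is `CN(C)[C:4](=[O:8])[CH2:9][CH2:1]/[CH:7]=[CH:3]\C(N)=O`. As drawn, from left to right, this step is a Claisen-type [3,3]-sigmatropic rearrangement of an allyl vinyl or allyl aryl ether, sulfide or amine. The reactant is an open-chain ether with an alkene unit on either side of O8. On one side, C4 bears the dimethylamino group and a double bond to the methylene end C9. On the other side, O8 is bonded to C3, a stereocentre that bears one hydrogen and a primary amide group. C3 is bonded in turn to C7, which bears one hydrogen and a double bond to the second methylene end, C1. The six atoms C9, C4, O8, C3, C7 and C1 make up an unbranched chain, and the two methylene ends of that chain bear no substituent. One bond forms and one bond breaks: C9-C1 forms between the two methylene ends, and O8-C3 breaks. In the same step, C4-O8 rises to a double bond and C3-C7 rises to a double bond, and C9-C4 drops to a single bond and C7-C1 drops to a single bond. At the saddle point the reacting atoms form a ring of six atoms, a boat, and the carbonyl group of the primary amide is s-cis to the forming C3-C7 double bond. The product carries an amide group at each end of its open chain: C4 is now the carbonyl carbon of a dimethylamide group with O8 as its oxygen, C9 and C1 are linked methylene carbons, and C3 is an alkene carbon that bears the primary amide group, with no stereocentre left in the molecule. Gas phase, electronic energies, barriers from the reactant at its lowest located minimum; the geometries come from B3LYP-D3(BJ)/def2-SVP. At B3LYP/def2-SVP this step's barrier is 24.3 kcal/mol, at B3LYP-D3(BJ)/def2-SVP 21.2 kcal/mol: a move by -3.1 kcal/mol. In its class, 2,091 steps computed alike, the same change comes to -3.3 kcal/mol in the median and to between -5.2 kcal/mol and -1.6 kcal/mol in eight of ten: this step lies inside that span. A next step of this class computed alike: its barrier at B3LYP/def2-SVP plus the class's median, give or take 1.9 kcal/mol, is what to expect at B3LYP-D3(BJ)/def2-SVP: it held in eight of ten or more of these steps. For this step the sum is 21.0 kcal/mol and the barrier at B3LYP-D3(BJ)/def2-SVP 21.2 kcal/mol: 0.2 kcal/mol apart, within the allowance.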